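`CO[C@@H]1[C@@H](C#N)[C@@H:1]2[CH:8]=[CH:7][C@H:5]1[C:4](=O)[O:2]2>>O=[C:4]=[O:2].CO[C@@H]1[C@@H](C#N)[CH:1]=[CH:8][CH:7]=[CH:5]1`

`N#C[C@H]1[C@H](Cl)[C@H:5]2[C:4](=O)[O:2][C@@H:1]1[CH:8]=[CH:7]2>>O=[C:4]=[O:2].N#C[C@H]1[C@H](Cl)[CH:5]=[CH:7][CH:8]=[CH:1]1`

The two reactions shown share their class: either one, taken from left to right as drawn, is a retro-Diels-Alder loss of carbon dioxide from the bicyclic adduct of a 2-pyrone and an alkene.

The methoxy member carries a methoxy group on the ring carbon where the chloro member carries a chlorine atom. On the left-hand side of each reaction stands one molecule, a bicyclic lactone: a six-membered carbocycle spanned by a two-atom ester bridge. On the right-hand side stand two molecules, carbon dioxide and a cyclohexadiene that bears the cyano group and the changed group on its two adjacent saturated carbons. The same bonds change in both members. C5-C4 breaks and C1-O2 breaks, and C4 and O2 belong to the carbon dioxide on the right-hand side. Within the six-membered ring, C5-C7 rises to a double bond, C8-C1 rises to a double bond and C7-C8 drops to a single bond. In the carbon dioxide, O2-C4 rises to a double bond. In both members the changed group stands next to an atom whose bonds change: its ring carbon is bonded to C5. On the left-hand side C5 holds C4; on the right-hand side C5 is double-bonded to C7.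

Lower means further towards the negative; at 1.0 kcal/mol or less apart, two reaction energies are too close to call; the four numbers rest on the structures optimised at B3LYP-D3(BJ)/def2-SVP, on which the harmonic frequencies are computed at the same level; the reaction energies compared come from the single level B3LYP-D3(BJ)/def2-SVP, for the gas phase; a reaction energy is, for both members, the difference between the separate, relaxed molecules of the two sides, left-hand side subtracted from right-hand side; in the zero-point-corrected energy each molecule's electronic energy is raised by the zero-point energy of its harmonic vibrations.

In electronic energy the methoxy member shows a reaction energy of -3.5 kcal/mol, the chloro member one of -6.7 kcal/mol: a difference of 3.2 kcal/mol, and the chloro member lies lower.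

The methoxy member's reaction energy in the zero-point-corrected energy amounts to -7.2 kcal/mol, the chloro member's to -10.1 kcal/mol; the two differ by 2.9 kcal/mol, with the chloro member the lower.

Run the chloro member's reaction forwards and the methoxy member's backwards, on paper: the energy of that exchange is the chloro member's reaction energy less the methoxy member's.

The shifts from electronic energy to the zero-point-corrected energy are -3.7 kcal/mol (the methoxy member) and -3.4 kcal/mol (the chloro member); the difference was -3.2 kcal/mol and becomes -2.9 kcal/mol: a change of 0.3 kcal/mol.

Within the class (107 counted pairs from 109 reactions), this change of the kind of energy shifts a reaction energy by 3.7 kcal/mol and the difference within a pair by 0.1 kcal/mol, median sizes; in eight pairs out of ten the difference changes by at most 0.2 kcal/mol; a lower member can be named in electronic energy in 50 pairs: in the zero-point-corrected energy the same member is lower in 48, the other in none, and the call is too close in 2; this pair was itself counted for the class.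

For one more pair from the class, carry the difference in electronic energy over unchanged; eight times out of ten the difference in the zero-point-corrected energy lies within 0.2 kcal/mol of that; in 48 of the 50 ranked pairs the lower member stays the same; a difference changes by 0.1 kcal/mol in the median, a reaction energy on its own shifts by 3.7 kcal/mol: at least twice as much; whether the harmonic treatment is right in itself, these counts do not say.

For this pair the rule is off by 0.3 kcal/mol, a miss outside the 0.2 kcal/mol that covers eight pairs in ten; the chloro member stays the lower member, in electronic energy and in the zero-point-corrected energy.

How often such an estimate holds was counted on some computed cases of the class; for further cases it may hold less often.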